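`O=[C:1]=[CH:6]Cl.FC(F)(F)c1cccc([CH:5]=[O:7])c1`

Two bonds have to be made: C6-C5 forms between the two carbons that end up bearing the substituents, and C1-O7 forms between the central carbon of the ketene and the aldehyde oxygen. No bond breaks outright; in the same step C6-C1 drops to a single bond and C5-O7 drops to a single bond.

The two molecules are chloroketene, `O=[C:1]=[CH:6]Cl`, and a benzaldehyde with a trifluoromethyl group on its ring, `FC(F)(F)c1cccc([CH:5]=[O:7])c1`. In chloroketene, C1 is the central carbon of the cumulated chain: it is doubly bonded to C6 and to an oxygen that carries no label. C6 is the terminal carbon and bears one chlorine and one hydrogen. In the aldehyde, C5 is the formyl carbon. It bears one hydrogen and the benzene ring, and O7 is its oxygen. The trifluoromethyl group stands meta to the formyl group, on a ring carbon that is not one of the reacting atoms.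

The product, `O=[C:1]1[C@H:6](Cl)[C@@H:5](c2cccc(C(F)(F)F)c2)[O:7]1`, is a four-membered cyclic ester, and every atom of both molecules is kept in it. Its ring runs from C1 through C6 and C5 to O7 and back to C1. C1 is now the ester carbonyl carbon and keeps its unlabelled oxygen as the carbonyl oxygen, while O7 is the ring oxygen. The chlorine and the hydrogen stay on C6, which stands next to the carbonyl carbon. The aryl group and the hydrogen stay on C5, which is bound to the ring oxygen, so the chlorine and the aryl group sit on neighbouring ring carbons. The trifluoromethyl group remains on the aryl ring, outside the new ring. As drawn, the product has a defined configuration at both C6 and C5.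

For this reaction's class there is a card, counted over 40 reactions that we computed ourselves; as drawn, each is a [2+2] cycloaddition of a ketene with a carbonyl compound to a beta-lactone, and each has a path that joins its two ends; all of them pair a monosubstituted ketene with an aromatic aldehyde. At ωB97M-V/def2-TZVP//B3LYP-D3(BJ)/def2-SVP in the gas phase, all energies are electronic; a barrier counts from the separated molecules. The card's median barrier is 19.0 kcal/mol, and eight of ten of its barriers lie between 12.4 kcal/mol and 24.0 kcal/mol. How far such an estimate carries, the members show: left out in turn and given the median of the others, they are missed by 3.7 kcal/mol on the mean; for 30% of them the estimate lies within two kcal/mol. For this reaction the estimate, the median of the other members, is 19.1 kcal/mol. Calculated, the barrier is 16.4 kcal/mol. Among the card's barriers this one lies inside the span that holds eight of ten. The estimate is 2.7 kcal/mol too high; this miss is smaller than the card's mean error, 3.7 kcal/mol. At the saddle point, C6-C5 measures 2.45 Å to 2.60 Å in eight of ten of the card's reactions, 2.54 Å by the card's estimate and 2.58 Å in the calculation; C1-O7 measures 1.62 Å to 1.78 Å in eight of ten of the card's reactions, 1.70 Å by the card's estimate and 1.64 Å in the calculation. Judged by how far the bond changes have come, the transition state is early.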